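On the reacting atoms in `C[C@H:9]1[S:8][CH:1]=[C:5]1Oc1ccccc1>>C/[CH:9]=[C:5](\Oc1ccccc1)[CH:1]=[S:8]`, C9 carries a methyl group and a hydrogen, C5 carries a phenoxy group, C1 carries a hydrogen, and S8 carries nothing beyond its two ring bonds. The step drawn here, read from left to right, is a four-electron ring opening of a 2H-thiete. The reactant `C[C@H:9]1[S:8][CH:1]=[C:5]1Oc1ccccc1` is a four-membered ring of S8, C1, C5 and C9, with its one double bond between C1 and C5 and a stereocentre at C9. The S8-C9 bond breaks. C1-C5 drops to a single bond. S8-C1 rises to a double bond, and C5-C9 rises to a double bond. The product `C/[CH:9]=[C:5](/[CH:1]=[S:8])Oc1ccccc1` is an open chain ending in S8, double-bonded to C1; the drawing puts the methyl group on C9 and the phenoxy group on C5 on the same side of the new double bond between C5 and C9. The stereocentre at C9 is gone. Electronic energies in the gas phase, barriers from the reactant at its lowest located minimum; both levels on geometries from B3LYP-D3(BJ)/def2-SVP. The barrier of this step: 27.9 kcal/mol at M06-2X/def2-TZVP; 27.6 kcal/mol at ωB97M-V/def2-TZVP; the move, -0.3 kcal/mol. The moves of 106 steps computed alike in its class have the median 0.0 kcal/mol; between -0.2 kcal/mol and +0.6 kcal/mol fall eight of ten moves: this step lies under the lower end of that span. In the median the class hardly moves, by 0.0 kcal/mol: what matters is the allowance; for a next step computed alike, put the ωB97M-V/def2-TZVP barrier at the M06-2X/def2-TZVP barrier plus the class's median, allowance 0.6 kcal/mol: in the class itself that held for eight of ten or more of the steps. Left as they are, this step's two barriers are 0.3 kcal/mol apart; the class's median added gives a sum of 27.9 kcal/mol, 0.3 kcal/mol away: within the allowance; that allowance is the span's longer side from the median: a step can lie beyond the end nearer the median and within the allowance. This step is one of the 106 steps counted.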